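How do I read this step, and what margin do I keep on its barrier for a further step of the same class? Let us start from the drawing, `N/[CH:6]=[CH:1]/[CH:4]=[O:3]>>N[CH:6]1[O:3][CH:4]=[CH:1]1`, and from the groups on the reacting atoms. The reactant is an open-chain aldehyde: an amino group sits on C6, C6 is joined by a double bond to C1, C1 is joined by a single bond to C4, and C4 carries the carbonyl oxygen O3. Beyond these, C6, C1 and C4 each carry one hydrogen, and O3 carries nothing further. The class of this step gathers steps that start from one molecule, drawn from a public data set and recomputed at one level, in each of which, as here, a carbon-oxygen bond forms, a carbon-carbon single bond becomes a double bond, a carbon-carbon double bond becomes a single bond and a carbon-oxygen double bond becomes a single bond. Membership goes by the changing bonds and by which of them share an atom, not by what else the molecule bears; the largest member has 8 non-hydrogen atoms. Now to the labelled atoms of this step. C6-O3 forms, joining the carbon that bears the amino group to the carbonyl oxygen. C6-C1 drops to a single bond. C4-C1 rises to a double bond. C4-O3 drops to a single bond. The product holds a new ring through C6, O3, C4 and C1, with O3 as an ether oxygen between C4 and C6; C6 now bears the amino group and one hydrogen beside its two ring bonds. One level throughout, B3LYP-D3(BJ)/def2-SVP, gas phase, geometries and harmonic frequencies included; in this class one molecule passes through the saddle point; each barrier is taken from the minimum at the reactant end of the path. The energy that vibrations keep at absolute zero, the zero-point energy, differs between starting point and saddle point: that difference is added to the electronic barrier. With zero-point energy the barrier of this step reads 38.6 kcal/mol, in electronic energy 38.9 kcal/mol: they differ by the correction, -0.3 kcal/mol. The class is counted over 108 steps: their median correction is -0.9 kcal/mol, and four in five of them fall between -1.6 kcal/mol and -0.3 kcal/mol; the step told here lies at the upper end of that range. To estimate a further step of this class, take 0.9 kcal/mol off its electronic barrier and expect to be within 0.7 kcal/mol, as for at least four in five counted steps. Tried on this step: 38.9 kcal/mol with 0.9 kcal/mol taken off comes to 38.0 kcal/mol; the calculation gives 38.6 kcal/mol: 0.6 kcal/mol off, inside the margin.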